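What sits on the reacting atoms before anything moves? The step as drawn is `Clc1ccccc1[C:6]#[N+:8][O-:1].CO[C:9]#[CH:4]>>CO[c:9]1[c:6](-c2ccccc2Cl)[n:8][o:1][cH:4]1`. C6 carries the ortho-chlorophenyl ring and is bonded to N8, which is bonded to O1. C9 carries a methoxy group, and C4 at the other end of the triple bond carries a hydrogen. The step drawn here, read from left to right, is a 1,3-dipolar cycloaddition of a nitrile oxide to an alkyne. Partner A is `[O-:1][N+:8]#[C:6]c1ccccc1Cl`, which bears O1, C6 and N8, and partner B is `[CH:4]#[C:9]OC`, which bears C4 and C9.

What must change? Two bonds must form, C6-C9 and O1-C4, and they close a ring through O1, N8, C6, C9 and C4.

What could be expected from these structures alone? The forecaster reasoned that the methoxy group would push electron density onto C4 and leave C9 electron-poor. It thought the nucleophilic O1 would meet the electron-rich C4 and the electrophilic C6 would meet the electron-poor C9. The forecaster judged this pairing to be mismatched and expected it to raise the barrier. It expected the aryl ring on C6 and the methoxy group on C9 to add to that rise by ending up side by side. The forecaster reasoned that the carbon end of the dipole would have the larger orbital coefficient. It thought that carbon-carbon overlap would build up at longer range, so C6-C9 should be further along than O1-C4 at the transition state. It expected the mismatch to narrow that difference and leave C6-C9 the shorter of the two at that point.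

How long are these bonds when the system passes the top? The optimised saddle point, with a single imaginary frequency of 441i cm-1, has 2.21 Å for C6-C9 and 2.33 Å for O1-C4 at the transition state. The forecast of 2.22 Å for C6-C9 proved 0.01 Å too long, which counts as a hit. The forecast of 2.32 Å for O1-C4 proved 0.01 Å too short, which counts as a hit. What do finished bonds look like by comparison? The product has a C6-C9 distance of 1.44 Å at the product end of the path and an O1-C4 distance of 1.35 Å.

And how much bonding is there at the top? Charges are IAO charges and bond orders are Wiberg bond orders in the IAO basis, at B3LYP-D3(BJ)/def2-SVP. Back at the saddle point, the calculation finds C6-C9 with a bond order of 0.26 at the transition state and O1-C4 with a bond order of 0.21. The two forming bonds have made 20% of their change in bond order on average. Where does that leave the saddle point on the path? The saddle point is early, and the path runs in one stage. The blind forecast that C6-C9 would be further along than O1-C4 at the transition state has the numbers leaning in its favour: they put C6-C9 ahead, though not by enough on every measure for a firm call.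

How high is the climb? The setting, unless another is named: electronic energy, PBE0-D3(BJ)/def2-TZVP//B3LYP-D3(BJ)/def2-SVP, the gas phase, with a barrier measured from the separated molecules. The calculation arrives at a barrier of 14.7 kcal/mol in electronic energy above the separated molecules at PBE0-D3(BJ)/def2-TZVP//B3LYP-D3(BJ)/def2-SVP in the gas phase. The blind forecast of 14.0 kcal/mol for the barrier in electronic energy above the separated molecules at PBE0-D3(BJ)/def2-TZVP//B3LYP-D3(BJ)/def2-SVP in the gas phase proved 0.7 kcal/mol too low, which counts as a hit.

What does bending each partner into shape cost, and what does their contact pay back? The 17.2 kcal/mol of electronic energy to distort partner A, the 8.0 kcal/mol of electronic energy to distort partner B and the electronic interaction energy of -13.4 kcal/mol between them add up to the barrier of 11.8 kcal/mol in electronic energy above the separated molecules at B3LYP-D3(BJ)/def2-SVP in the gas phase.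

Which partner gives electrons? The gap from the HOMO of partner B to the LUMO of partner A at B3LYP-D3(BJ)/def2-SVP, 4.9 eV, is smaller than the gap from the HOMO of partner A to the LUMO of partner B at B3LYP-D3(BJ)/def2-SVP, 7.9 eV. The calculation places a net charge of 0.02 e on partner A at the transition state and a net charge of -0.02 e on partner B at the transition state.

Where does the step end? It ends with a -85.0 kcal/mol reaction energy in electronic energy between the separate, relaxed molecules of the two sides at PBE0-D3(BJ)/def2-TZVP//B3LYP-D3(BJ)/def2-SVP in the gas phase.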